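How high is the barrier for this single step, and how close do the two reacting carbons stand at its transition state? The drawing has to be read before any number comes in: `O=C(c1c([c:5]c(O)c2[C@@]3(C(=O)[C@@H]4[C@H](C=C3Oc21)ON=C4C)C)OC[CH:4]=[CH2:9])N>>C12Oc3c(c([c:5]4[CH2:9][CH:4]COc4c3C(N)=O)O)[C@]1(C)C(=O)[C@@H]1[C@@H](ON=C1C)C=2`.

The change drawn is an attack of an aryl radical on an allyl group that closes a six-membered ring.

What can be read off the structures alone? In the reactant, C5 is the ring carbon with the open valence. It is bonded to the ring carbon that bears the allyloxy oxygen and to the ring carbon that bears the hydroxyl group. The carboxamide group stands on the next ring carbon beyond the allyloxy position. From the oxygen, the tether runs through a methylene group to C4, and C4 is doubly bonded to the terminal carbon C9. In the product, C5 and C9 are bonded and the open valence stands on C4. As drawn, C9-C5 forms, C9-C4 becomes a single bond, and no bond breaks.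

The drawing gives no lengths, and a sceptic has to ask for them. How long is the double bond to begin with? The alkene carbons show a C9-C4 distance of 1.32 Å at the path's reactant end. What do the two bonds look like at the transition state? The computed structure shows a C9-C4 separation of 1.34 Å in the transition structure, alongside C9-C5 at 2.38 Å in the transition state. And once the ring has closed? The new ring has C9-C5 at 1.51 Å at the end of the path, with C9-C4 measuring 1.48 Å at the path's product end.

Lengths leave the cost open. As for energies, barriers count from the minimum at the start of the path, as gas-phase free energy (298 K and 1 atm, low modes after Grimme). Both geometries and energies were obtained with OrbMol v2, which is a neural network potential.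

How high is the climb, then? The computation yields a barrier of 5.7 kcal/mol. And where do the two sides stand against each other? This step carries a reaction energy of -40.3 kcal/mol from the first minimum to the last. A single initial conformer underlies the barrier. The potential was built to copy ωB97M-V in def2-TZVPD.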